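Two groups stand on the reacting atoms in `CC(=O)c1ccc([C:3](=[CH2:7])[CH2:2][O:1][C:8](C)=[S:5])cc1>>CC(=O)c1ccc([C:3]([CH2:7][S:5][C:8](C)=[O:1])=[CH2:2])cc1`: a benzene ring on C3, bearing an acetyl group para to C3, and a methyl group on C8. The step drawn here, read from left to right, is a [3,3] rearrangement of an O-allylic thiono compound to the S-allylic thiolo compound, drawn as one step. The two sides are isomers, each a single neutral molecule. On the left, C8 holds a double bond to S5 and a single bond to O1; O1 is joined to the methylene carbon C2, C2 to C3, and C3 carries a double bond to the terminal methylene carbon C7. The molecule on the right is the thiolo compound: C8 is now a carbonyl carbon, and S5 links it through the methylene carbon C7 to C3, which carries the terminal methylene carbon C2 as its alkene partner. The new bond on the product side is S5-C7, between sulfur and the carbon that is an alkene terminus in the reactant. The bond gone from the reactant is O1-C2, between oxygen and the methylene carbon in the allylic position. In the same step, C8-O1 rises to a double bond and S5-C8 drops to a single bond. C2-C3 rises to a double bond and C3-C7 drops to a single bond. In this class one molecule becomes another; geometries, harmonic frequencies and energies are all computed at B3LYP-D3(BJ)/def2-SVP in the gas phase; a reaction energy here is the product side's energy less the reactant side's, taken between the reactant and the product, each at its lowest located minimum; free energies are for ideal gases at 298.15 K, each species at 1 atm. This step's reaction energy: -12.6 kcal/mol in electronic energy, -13.7 kcal/mol in free energy; the correction is -1.1 kcal/mol. By itself the entropy term is -0.4 kcal/mol: no molecule is gained or lost, so little free motion is traded for vibration or back; beside the entropy term stands -0.7 kcal/mol of zero-point energy and thermal enthalpy. Over all 14,077 computed steps in which one molecule becomes another, whatever their class, none larger than 26 non-hydrogen atoms, the median correction is 0.0 kcal/mol, four in five from -1.7 kcal/mol to +2.8 kcal/mol; so a step of no known class is estimated by its electronic reaction energy unchanged, with 2.8 kcal/mol as the margin. Counting this class alone, 344 steps give a median correction of -1.0 kcal/mol, four in five between -1.8 kcal/mol and -0.2 kcal/mol; the step told here stands inside that range. The reaction energy in free energy of a further step of this class is estimated by its electronic reaction energy less 1.0 kcal/mol, the margin being 0.8 kcal/mol, that range's farthest reach from its median; what the margin covers is the correction's spread, not the error of a reaction energy. Worked on this step, the rule by the count of molecules keeps -12.6 kcal/mol; computed: -13.7 kcal/mol; 1.1 kcal/mol apart, inside the count's margin of 2.8 kcal/mol. By the class's median, -12.6 kcal/mol less 1.0 kcal/mol, the estimate for this step is -13.6 kcal/mol: a gap of 0.1 kcal/mol to the computed -13.7 kcal/mol, inside the class's margin of 0.8 kcal/mol; here the class's rule comes nearer.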